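`O=[S@:6]1[CH2:8][CH:4]=[CH:7][C@H:2](C(F)F)[O:3]1>>O=[S:6]=[O:3].FC(F)/[CH:2]=[CH:7]/[CH:4]=[CH2:8]`

`O=[N+]([O-])c1cccc([C@H:2]2[CH:7]=[CH:4][CH2:8][S@:6](=O)[O:3]2)c1>>O=[N+]([O-])c1cccc(/[CH:2]=[CH:7]/[CH:4]=[CH2:8])c1.O=[S:6]=[O:3]`

Each of the two reactions drawn here, read from left to right, is a retro-hetero-Diels-Alder loss of sulfur dioxide from a sultine to a diene.

Both rings are built alike: six atoms in the order S6, C8, C4, C7, C2, O3, and back to S6. S6 is a sulfur that carries one extra oxygen outside the ring, C8 is a plain methylene next to it, C4-C7 is the ring's one carbon-carbon double bond, and O3 ties C2 to the sulfur. In the difluoromethyl member and the 3-nitrophenyl member alike, C8-S6 breaks and C2-O3 breaks. The drawing shows where that leaves the atoms. C8-C4 rises to a double bond, C7-C2 rises to a double bond, and C4-C7 drops to a single bond. O3-S6 rises to a double bond, so the sulfur leaves with both its oxygens. The ring comes apart into two molecules: sulfur dioxide, the same in both reactions, and an open four-carbon diene, with C8, C4, C7 and C2 in a row and its C7-C2 double bond drawn trans.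

One thing differs, the group on C2. In the difluoromethyl member it is a single carbon bearing two fluorines and a hydrogen; in the 3-nitrophenyl member it is a benzene ring with a nitro group meta to the point of attachment. Either way the group is bonded straight to C2, an atom whose bond to O3 breaks, and in the product it stays on that carbon, at one end of the diene. The other end of the diene, C8, is a bare methylene end.

The two barriers have one kind of zero: the reactant at its lowest located minimum; the level and the medium stay the same throughout: B3LYP-D3(BJ)/def2-SVP, in the gas phase; two barriers that lie 1.0 kcal/mol or less apart count as too close to call; each structure is optimised at B3LYP-D3(BJ)/def2-SVP, and the harmonic frequencies are computed on it at the same level; a free energy here means 298.15 K and an ideal gas at 1 atm for every molecule.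

In electronic energy one finds a barrier of 21.5 kcal/mol for the difluoromethyl member and of 15.9 kcal/mol for the 3-nitrophenyl member: the 3-nitrophenyl member has the lower one, by 5.6 kcal/mol.

The difluoromethyl member's barrier stands at 19.4 kcal/mol and the 3-nitrophenyl member's at 15.1 kcal/mol in free energy, a gap of 4.3 kcal/mol with the 3-nitrophenyl member as the lower.

Going from electronic energy to free energy, the barrier of the difluoromethyl member moves by -2.1 kcal/mol, that of the 3-nitrophenyl member by -0.8 kcal/mol: the gap (the 3-nitrophenyl member's barrier less the difluoromethyl member's) goes from -5.6 kcal/mol to -4.3 kcal/mol and so moves by 1.3 kcal/mol.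

Over 240 counted pairs, made of 221 reactions of this class, a gap moves by 0.3 kcal/mol in the median where a barrier moves by 2.0 kcal/mol (sizes alone), and by 0.6 kcal/mol or less in eight pairs of ten; counted over the 117 pairs whose gap is called in electronic energy: the same order in free energy in 109, the other order in none, too close to call in 8; the count holds this pair too.

For a further pair of this class, the gap in electronic energy stands for the gap in free energy, give or take 0.6 kcal/mol in eight cases of ten; against a gap's 0.3 kcal/mol, a barrier's own median move is 2.0 kcal/mol: twice as much or more; these numbers are on the change of the kind of energy alone, not on how true the harmonic treatment is.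

The gap of this pair moves by 1.3 kcal/mol, which lies beyond the 0.6 kcal/mol of eight in ten; the 3-nitrophenyl member has the lower barrier in electronic energy and in free energy alike: the order holds.

How often such an estimate holds was counted on some computed cases of the class; for further cases it may hold less often.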